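Does the barrier of this step stay put when I change the level of theory?

Let us go slowly and begin with the drawing: `FC(F)(F)O/[C:7](=[CH:4]\COC[CH:3]=[CH2:9])[CH:6]=[CH2:2]>>FC(F)(F)O[C:7]1=[CH:6][CH2:2][CH2:9][C@H:3]2COC[C@H:4]21` C7 carries the trifluoromethoxy group and stands between C4 and C6, so that group sits directly next to the reacting carbon C4. C4 and C7 share a double bond, and so do C6 and C2. From C4 a tether of methylene, ether oxygen and methylene runs to C3, which is doubly bonded to the methylene end C9. The tether therefore sits on both C4 and C3. Two bonds form, C4-C3 and C2-C9. C4-C7, C6-C2 and C3-C9 each drop to a single bond, and C7-C6 rises to a double bond. The drawn product has a five-membered ring holding the oxygen, fused to a six-membered carbon ring. The step drawn here, read from left to right, is an intramolecular Diels-Alder reaction. At the saddle point the ring fusion is cis.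

Now to your question. The saddle point and the minima on both sides were optimised at B3LYP-D3(BJ)/def2-SVP, and each other level here is a single point on those geometries. How high is the barrier at the geometry's own level? What does each other level give, and how large is the shift? For the energies, unless the sentence names something else, read every energy as electronic energy at B3LYP-D3(BJ)/def2-SVP in the gas phase and every barrier as measured from the reactant at its lowest located minimum.

The calculation finds a 19.4 kcal/mol barrier in electronic energy above the reactant at its lowest located minimum at B3LYP-D3(BJ)/def2-SVP in the gas phase. For the whole step, this level has a reaction energy that comes to -40.2 kcal/mol in electronic energy between the reactant and the product, each at its lowest located minimum at B3LYP-D3(BJ)/def2-SVP in the gas phase.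

Begin the comparison with the level that shares its basis set with the geometry's own level. Here the structures yield a 26.1 kcal/mol barrier in electronic energy above the reactant at its lowest located minimum at B3LYP/def2-SVP//B3LYP-D3(BJ)/def2-SVP in the gas phase. From B3LYP-D3(BJ)/def2-SVP to B3LYP/def2-SVP//B3LYP-D3(BJ)/def2-SVP the barrier, counted from the reactant at its lowest located minimum, rises by 6.7 kcal/mol; both barriers are in electronic energy in the gas phase. The whole step comes with a reaction energy that comes to -36.0 kcal/mol in electronic energy between the reactant and the product, each at its lowest located minimum at B3LYP/def2-SVP//B3LYP-D3(BJ)/def2-SVP in the gas phase.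

Two levels remain, and they share one basis set. Take PBE0-D3(BJ)/def2-TZVP next. Its single point yields a 19.9 kcal/mol barrier in electronic energy above the reactant at its lowest located minimum at PBE0-D3(BJ)/def2-TZVP//B3LYP-D3(BJ)/def2-SVP in the gas phase. From B3LYP-D3(BJ)/def2-SVP to PBE0-D3(BJ)/def2-TZVP//B3LYP-D3(BJ)/def2-SVP the barrier, counted from the reactant at its lowest located minimum, moves by 0.5 kcal/mol: the two values count as about the same; both barriers are in electronic energy in the gas phase. For the whole step there is a reaction energy that comes to -46.4 kcal/mol in electronic energy between the reactant and the product, each at its lowest located minimum at PBE0-D3(BJ)/def2-TZVP//B3LYP-D3(BJ)/def2-SVP in the gas phase.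

What about the remaining level, ωB97X-D/def2-TZVP? On the same structures there stands a 26.5 kcal/mol barrier in electronic energy above the reactant at its lowest located minimum at ωB97X-D/def2-TZVP//B3LYP-D3(BJ)/def2-SVP in the gas phase. From B3LYP-D3(BJ)/def2-SVP to ωB97X-D/def2-TZVP//B3LYP-D3(BJ)/def2-SVP the barrier, counted from the reactant at its lowest located minimum, rises by 7.1 kcal/mol; both barriers are in electronic energy in the gas phase. The whole step ends with a reaction energy that comes to -42.8 kcal/mol in electronic energy between the reactant and the product, each at its lowest located minimum at ωB97X-D/def2-TZVP//B3LYP-D3(BJ)/def2-SVP in the gas phase.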